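Start at the reacting carbon of `CC(C)CC[C@:5]1([Cl:8])[N:1]=[N:7]1>>CC(C)CC[C:5][Cl:8].[N:1]#[N:7]`: C5 carries a chlorine atom, Cl8, and an isopentyl chain, joined through a methylene group. The step drawn here, read from left to right, is a loss of dinitrogen from a diazirine to a carbene. What is the molecule on the left? You see a three-membered ring of C5, N1 and N7, with N1 and N7 joined by a double bond, and each nitrogen carries nothing beyond its two ring partners. And on the right? You have two separate molecules: dinitrogen, made of N1 and N7, and the carbene, in which C5 holds only Cl8 and the isopentyl chain. No formal charge is drawn on either side. Which bonds are gone? C5-N1 and C5-N7 break. Which are new? No bond forms between atoms that were apart, and N1-N7 rises to a triple bond. Electronic energies in the gas phase are used throughout; reaction energies are differences between the separate, relaxed molecules of the two sides; only the level of the energy changes: the geometries are those of B3LYP-D3(BJ)/def2-SVP. The reaction energy of this step is 15.6 kcal/mol at B3LYP-D3(BJ)/def2-SVP, 9.8 kcal/mol at ωB97M-V/def2-TZVP, a shift of -5.8 kcal/mol. Within the class, over 107 counted steps, the shift has a median of -6.2 kcal/mol, eight of ten from -6.8 kcal/mol to -5.3 kcal/mol; this step, one of those counted, lies inside that span. For a further step in this class, take 6.2 kcal/mol off the value at B3LYP-D3(BJ)/def2-SVP, and the result estimates its reaction energy at ωB97M-V/def2-TZVP, with a margin of 0.9 kcal/mol, as far as that span reaches from the median; such a margin covers the move from one level to the other and says nothing of the error left at the second. For this step the rule yields 15.6 kcal/mol less 6.2 kcal/mol, that is 9.4 kcal/mol, against 9.8 kcal/mol at ωB97M-V/def2-TZVP; 0.4 kcal/mol apart, inside the margin.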